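What can the drawings settle, and what must wait for a number? The two reactions are `CCC[C:4]#[N+:2][S-:8].c1cc([C:7]#[CH:1])co1>>CCC[c:4]1[n:2][s:8][cH:1][c:7]1-c1ccoc1` and `CCC[C:4]#[N+:2][S-:8].FC(F)(F)[C:7]#[CH:1]>>CCC[c:4]1[n:2][s:8][cH:1][c:7]1C(F)(F)F`. Both start from `CCC[C:4]#[N+:2][S-:8]`, with a propyl group on C4 and sulfur as S8 at the other end. The second molecule is a terminal alkyne, and its substituent is the one thing that differs: a 3-furyl ring in `[CH:1]#[C:7]c1ccoc1`, a trifluoromethyl group in `[CH:1]#[C:7]C(F)(F)F`. Two bonds form, C4-C7 and S8-C1, and a ring closes. The varied group stands directly on C7, an atom that gains a bond, and one atom away from C1, which carries a hydrogen.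

A drawing leaves three things open. Does a change at C7 alter the barrier at all? If it does, does a difference show at C7 itself, at C1, or at the other two reacting atoms? And does the change reach the energy of the finished ring?

Any energy needs a stated basis: barriers are counted from the separated molecules; unless something else is named they are given in electronic energy, in the gas phase, at ωB97M-V/def2-TZVP//B3LYP-D3(BJ)/def2-SVP. Now the barrier itself: in the calculation, from the trifluoromethyl member to the 3-furyl member the barrier in electronic energy above the separated molecules at ωB97M-V/def2-TZVP//B3LYP-D3(BJ)/def2-SVP in the gas phase goes up by 5.3 kcal/mol, from 5.7 kcal/mol to 11.0 kcal/mol.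

The next thing to know is where in the structures a difference sits. A barrier is one number, and a sceptic wants to see each transition state as well. For these, by bond order is meant the Wiberg bond order in the IAO basis, by charge the IAO charge, at B3LYP-D3(BJ)/def2-SVP. Where on the path do the two stand? By the calculation, the transition state is early in both members.

The group stands on C7. The bond to ask about next is C4-C7, and with it the atom that carries the group. What charge does C7 hold there? The charge on C7 at the transition state of the 3-furyl member, -0.09 e, is more positive than that at the transition state of the trifluoromethyl member, -0.16 e. The new bond at the other alkyne carbon is S8-C1. What charge does C1 hold? The charge on C1 at the transition state of the trifluoromethyl member, -0.14 e, is more positive than that at the transition state of the 3-furyl member, -0.20 e. And the two new bonds themselves, with C4 and S8 at their ends? The two members are about the same in the share of its change in bond order that C4-C7 has made, the share of its change in bond order that S8-C1 has made, the charge on C4 and the charge on S8, all at the transition state.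

Where does the step end? The calculation finds that the reaction energy in electronic energy between the separate, relaxed molecules of the two sides at ωB97M-V/def2-TZVP//B3LYP-D3(BJ)/def2-SVP in the gas phase for the trifluoromethyl member, -92.0 kcal/mol, is lower than that for the 3-furyl member, -83.9 kcal/mol.

A sceptic also asks how far the gap between the barriers hangs on the method. As computed, the barrier in electronic energy above the separated molecules at B3LYP-D3(BJ)/def2-SVP in the gas phase for the trifluoromethyl member, 1.0 kcal/mol, is lower than that for the 3-furyl member, 7.0 kcal/mol.

Does the charge on C1 go with the barrier in this pair?

In this pair the lower barrier in electronic energy above the separated molecules at ωB97M-V/def2-TZVP//B3LYP-D3(BJ)/def2-SVP in the gas phase goes with the less negative charge on C1 at the transition state.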